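`C[C:3](=[O:9])[CH:5]=[C:1]=[O:10].COC[C:7]#[CH:2]>>COC[c:7]1[c:1](=[O:10])[cH:5][c:3](C)[o:9][cH:2]1`

`C[C:3](=[O:9])[CH:5]=[C:1]=[O:10].FC(F)(F)[C:7]#[CH:2]>>C[c:3]1[o:9][cH:2][c:7](C(F)(F)F)[c:1](=[O:10])[cH:5]1`

One class holds both reactions shown: taken from left to right as drawn, either one is a [4+2] cycloaddition of an alpha-oxoketene with an alkyne to a 4H-pyran-4-one.

The single change between the two structures is the group on C7: a methoxymethyl group in the methoxymethyl member, a trifluoromethyl group in the trifluoromethyl member. The left-hand side of each reaction holds two molecules. One is the alpha-oxoketene, identical in both members: C3 bears a methyl group and a double bond to O9, C5 links C3 to C1, and C1 carries O10. The other is a terminal alkyne, with a triple bond between C2 and C7 and a hydrogen on C2. The right-hand side holds one molecule, a six-membered ring of C1, C5, C3, O9, C2 and C7, with O10 as the carbonyl oxygen on C1. In both members, two bonds are new on the right-hand side: O9-C2 and C1-C7. No bond between two atoms is gone. C2-C7 is triple on the left and double on the right. O9-C3 drops to a single bond, C5-C1 drops to a single bond, and C3-C5 rises to a double bond. The changed group stands directly on an atom whose bonds change: on the left on the alkyne carbon C7, on the right on the ring carbon C7 between C1 and C2.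

The level B3LYP-D3(BJ)/def2-SVP and the gas phase are common to the four reaction energies; reaction energies are ranked with their signs, the more negative being the lower, and not ranked at 1.0 kcal/mol or less apart; both reaction energies are defined alike: the difference between the separate, relaxed molecules of the two sides, with the left-hand side subtracted; neither kind of energy has structures of its own: structures and harmonic frequencies are those of B3LYP-D3(BJ)/def2-SVP; the conditions behind a free energy are an ideal gas at 1 atm for each molecule, and 298.15 K; where two molecules become one, the free motion of two is traded for vibration in one, and the entropy so lost puts the reaction energy in free energy above the electronic one.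

In electronic energy the methoxymethyl member shows a reaction energy of -67.1 kcal/mol, the trifluoromethyl member one of -68.6 kcal/mol: a difference of 1.5 kcal/mol, and the trifluoromethyl member lies lower.

The reaction energies in free energy are -47.3 kcal/mol (the methoxymethyl member) and -49.2 kcal/mol (the trifluoromethyl member); the two differ by 1.9 kcal/mol, with the trifluoromethyl member the lower.

The difference, the trifluoromethyl member's reaction energy less the methoxymethyl member's, is itself a reaction energy: that of a formal exchange, the trifluoromethyl member's reaction run forwards and the methoxymethyl member's run backwards.

Between electronic energy and free energy the shifts in reaction energy are +19.8 kcal/mol for the methoxymethyl member, +19.4 kcal/mol for the trifluoromethyl member; the difference was -1.5 kcal/mol and becomes -1.9 kcal/mol: a change of 0.4 kcal/mol.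

In this class, where 335 pairs of 231 reactions are counted, the median shift of a reaction energy is 18.8 kcal/mol in size, the median change of a difference 0.5 kcal/mol; eight in ten differences change by 1.1 kcal/mol or less; a lower member can be named in electronic energy in 218 pairs: in free energy the same member is lower in 202, the other in none, and the call is too close in 16; this pair was itself counted for the class.

Looking ahead to the next pair of this class, the difference in free energy can be put equal to the one in electronic energy, a rule that is off by 1.1 kcal/mol or less eight times out of ten; of the 218 ranked pairs the ranking survives in 202; for a single reaction energy the median shift is 18.8 kcal/mol: at least twice a difference's 0.5 kcal/mol; the 1.1 kcal/mol reflects how the differences scatter, not how accurate the harmonic treatment is.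

This pair's own difference changes by 0.4 kcal/mol between the two settings, within the rule's 1.1 kcal/mol; the trifluoromethyl member stays the lower member, in electronic energy and in free energy.

How often such an estimate holds was counted on some computed cases of the class; for further cases it may hold less often.

On the same geometries the more reliable ωB97M-V/def2-TZVP gives electronic reaction energies of -59.8 kcal/mol for the methoxymethyl member and -61.8 kcal/mol for the trifluoromethyl member.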